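`C[C:1](C(F)(F)F)=[CH2:5].Fc1c(F)c(F)c([C:2](=[O:4])[O:9][OH:3])c(F)c1F>>C[C@@:1]1(C(F)(F)F)[CH2:5][O:3]1.Fc1c(F)c(F)c([C:2]([OH:4])=[O:9])c(F)c1F`

`C[C:1](F)=[CH2:5].Fc1c(F)c(F)c([C:2](=[O:4])[O:9][OH:3])c(F)c1F>>C[C@:1]1(F)[CH2:5][O:3]1.Fc1c(F)c(F)c([C:2]([OH:4])=[O:9])c(F)c1F`

Each of the two reactions drawn here, read from left to right, is an epoxidation of an alkene by a peracid (the Prilezhaev reaction).

One group is all that separates the two drawings: the trifluoromethyl member has a trifluoromethyl group on C1, and the fluoro member has a single fluorine atom on C1. Everything else is shared. C1 is the inner alkene carbon and also carries a methyl group, while C5 is the bare methylene end of the double bond. The oxidant in both is pentafluoroperbenzoic acid: a ring with five fluorines holds the peracid carbon C2, which bears the carbonyl oxygen O4 and the oxygen O9. O9 is joined to O3, and O3 carries H3.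

O3 is the atom handed over to the alkene. In both reactions, C5-O3 and C1-O3 form, H3-O4 forms, and O3-H3 and O3-O9 break. C5-C1 drops to a single bond, C2-O4 drops to a single bond, and O9-C2 rises to a double bond. The changed group sits directly on a reacting atom: C1, which gains the bond to O3.

The products are an epoxide and pentafluorobenzoic acid. The epoxide is a three-membered ring of C1, C5 and O3, with the methyl group and the changed group both on C1. In the acid, the former H3 sits on O4 and O9 is the carbonyl oxygen.

Electronic energy and the gas phase apply to every barrier here; the two barriers have the same kind of zero: the separated molecules; at 1.0 kcal/mol or less a gap counts as too close to call; both levels use one set of geometries, optimised at B3LYP-D3(BJ)/def2-SVP.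

The trifluoromethyl member's barrier stands at 28.1 kcal/mol and the fluoro member's at 24.6 kcal/mol at M06-2X/def2-TZVP; the fluoro member's is the lower by 3.5 kcal/mol.

At ωB97M-V/def2-TZVP one finds a barrier of 23.7 kcal/mol for the trifluoromethyl member and of 20.5 kcal/mol for the fluoro member; between the two lies a gap of 3.2 kcal/mol, the fluoro member being the lower.

Set against M06-2X/def2-TZVP, ωB97M-V/def2-TZVP moves the trifluoromethyl member's barrier by -4.4 kcal/mol and the fluoro member's by -4.1 kcal/mol; the gap, the fluoro member's barrier less the trifluoromethyl member's, goes from -3.5 kcal/mol to -3.2 kcal/mol: a move of 0.3 kcal/mol.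

Among 570 counted pairs that 412 reactions of the class form, a gap moves by 0.2 kcal/mol in the median where a barrier moves by 4.1 kcal/mol (sizes alone), and by 0.5 kcal/mol or less in eight pairs of ten; counted over the 443 pairs whose gap is called at M06-2X/def2-TZVP: the same order at ωB97M-V/def2-TZVP in 422, the other order in none, too close to call in 21; the count takes in this pair too.

For a further pair of this class, carry the gap over from M06-2X/def2-TZVP to ωB97M-V/def2-TZVP unchanged and allow 0.5 kcal/mol, which covers eight cases of ten; a barrier by itself moves by 4.1 kcal/mol in the median, at least twice as far as a gap (0.2 kcal/mol); what is counted is what the change of level does to a pair's gap, not the error of either level.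

This pair's own move of the gap, 0.3 kcal/mol, lies within the 0.5 kcal/mol that covers eight cases of ten; and the order stands: the lower barrier is the fluoro member's at M06-2X/def2-TZVP and at ωB97M-V/def2-TZVP.

How often such an estimate holds was counted on some computed cases of the class; for further cases it may hold less often.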